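I start with the drawing: `CC[C:5](C)=[N+:4]=[N-:2].FC(F)C[C:3]#[CH:9]>>CC[C@@:5]1(C)[N:4]=[N:2][C:3](CC(F)F)=[CH:9]1`. C5 carries a methyl group, an ethyl group and the diazo nitrogens. N4 is the central nitrogen and N2 the terminal one. C9 is the alkyne end and bears a hydrogen. C3 is the other alkyne carbon and bears a difluoroethyl group.

Now the changes. C5-C9 forms and N2-C3 forms, so two new bonds appear. C5-N4 drops to a single bond, and C3-C9 drops from a triple to a double bond. The atoms C5, N4, N2, C3 and C9 close up, so the product holds a ring of five atoms. The step drawn here, read from left to right, is a 1,3-dipolar cycloaddition of a diazo compound to an alkyne.

What height should I look for? The forecaster reasoned that the difluoroethyl group would lower the empty orbital of the alkyne a little. It reasoned that the two alkyl groups on C5 would raise the filled orbital of the dipole. The forecaster judged that both partners were otherwise plain. It thought that the barrier would sit a bit below that of an unactivated alkyl alkyne.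

And the whole step? The forecaster reasoned that the alkyne pi bond was weak beside the new sigma bonds. It expected the quaternary carbon C5 to temper the gain somewhat. The step should still run decidedly downhill.

I need a number now, and I fix what it means first. Unless the sentence names something else, read every energy as electronic energy at ωB97M-V/def2-TZVP on geometries from B3LYP-D3(BJ)/def2-SVP in the gas phase and every barrier as measured from the separated molecules. The calculation gives a barrier that comes to 10.2 kcal/mol above the separated molecules, in electronic energy at ωB97M-V/def2-TZVP//B3LYP-D3(BJ)/def2-SVP in the gas phase. On that height, the blind forecast of 14.0 kcal/mol for the barrier in electronic energy above the separated molecules at ωB97M-V/def2-TZVP//B3LYP-D3(BJ)/def2-SVP in the gas phase came out 3.8 kcal/mol too high.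

I commit to that and change the zero. The pair also has a complex to start from, and from there I find a barrier that comes to 15.0 kcal/mol above the complex of the two partners, in electronic energy at ωB97M-V/def2-TZVP//B3LYP-D3(BJ)/def2-SVP in the gas phase.

Next, the gap between the two zeros at the level of the geometries. Counted from the complex of the two partners the barrier in electronic energy at B3LYP-D3(BJ)/def2-SVP in the gas phase is 6.4 kcal/mol higher than counted from the separated molecules. The depth of the complex is no sharp number here: in a double-zeta basis close partners borrow each other's basis functions, and that lowers both the complex and the transition state by a few kcal/mol against the separated molecules.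

Now I keep the saddle point and the minima and change the method alone. The barrier in electronic energy above the separated molecules in the gas phase, always with the saddle point and the minima on both sides as optimised at B3LYP-D3(BJ)/def2-SVP, comes to 7.0 kcal/mol at B3LYP-D3(BJ)/def2-SVP, 9.5 kcal/mol at B3LYP-D3(BJ)/def2-TZVP, 9.9 kcal/mol at ωB97X-D/def2-SVP and 10.2 kcal/mol at ωB97M-V/def2-TZVP. Two of these I compare directly with the level of the geometries. Set against B3LYP-D3(BJ)/def2-SVP, B3LYP-D3(BJ)/def2-TZVP//B3LYP-D3(BJ)/def2-SVP raises the barrier, counted from the separated molecules, by 2.5 kcal/mol; both barriers are in electronic energy in the gas phase. That settles the first comparison, and I go on to the second. Set against B3LYP-D3(BJ)/def2-SVP, ωB97X-D/def2-SVP//B3LYP-D3(BJ)/def2-SVP raises the barrier, counted from the separated molecules, by 2.9 kcal/mol; both barriers are in electronic energy in the gas phase.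

That leaves the place where the step leads. The path spans a reaction energy that comes to -57.1 kcal/mol between the minima at the two ends of the path, in electronic energy at ωB97M-V/def2-TZVP//B3LYP-D3(BJ)/def2-SVP in the gas phase. I also note a reaction energy that comes to -52.0 kcal/mol between the minima at the two ends of the path, in electronic energy at B3LYP-D3(BJ)/def2-SVP in the gas phase. The separate molecules give a reaction energy that comes to -61.9 kcal/mol between the separate, relaxed molecules of the two sides, in electronic energy at ωB97M-V/def2-TZVP//B3LYP-D3(BJ)/def2-SVP in the gas phase. The blind forecast of -45.0 kcal/mol for the reaction energy in electronic energy between the separate, relaxed molecules of the two sides at ωB97M-V/def2-TZVP//B3LYP-D3(BJ)/def2-SVP in the gas phase came out 16.9 kcal/mol too high.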